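Both reactions start from the same diene, `[CH2:5]=[CH:9]/[CH:2]=[CH:8]/SC`. Its methylthio group sits on C8, one end of the diene, and C5, the other end, is a bare methylene. The second molecule is `[CH2:6]=[CH:7]C=O` in the formyl member and `[CH2:6]=[CH:7]C(=O)C(F)(F)F` in the trifluoroacetyl member. In each, C6 is a bare methylene end and C7 carries the acyl group. C5-C6 and C8-C7 form, closing a six-membered ring. C9-C2 rises to a double bond, while C5-C9, C2-C8 and C6-C7 each drop to a single bond.

What is changed, and where does it sit? The group on C7 differs, and C7 is an atom that gains a bond. The carbonyl carbon on C7 bears hydrogen in the formyl member and a trifluoromethyl group in the trifluoroacetyl member. The swap itself stands on that carbonyl carbon, right next to C7.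

What should the swap do to the barrier? The forecaster reasoned that three fluorine atoms would pull electron density strongly through the carbonyl. It reasoned that this would make the trifluoroacetyl group the stronger acceptor. A deeper empty orbital on the dienophile should then narrow the gap to the filled orbital of the sulfur-bearing diene. The forecaster expected the trifluoroacetyl member to have the lower barrier, and it guessed the size of the gap between the two.

The level is ωB97M-V/def2-TZVP//B3LYP-D3(BJ)/def2-SVP in the gas phase and the energies are given in electronic energy, unless something else is named; a barrier is counted from the separated molecules. The members are compared by their exo transition states, and the endo ones are left out. The blind forecast that the trifluoroacetyl member would have the lower barrier holds: the barrier in electronic energy above the separated molecules at ωB97M-V/def2-TZVP//B3LYP-D3(BJ)/def2-SVP in the gas phase for the trifluoroacetyl member, 11.5 kcal/mol, is lower than that for the formyl member, 15.2 kcal/mol. As for the size, the blind forecast of 3.5 kcal/mol for the gap by which the trifluoroacetyl member would lie below the other, both barriers taken in electronic energy above the separated molecules at ωB97M-V/def2-TZVP//B3LYP-D3(BJ)/def2-SVP in the gas phase, came out 0.2 kcal/mol too small, which counts as a hit. In the calculation, the barrier in electronic energy above the separated molecules at ωB97M-V/def2-TZVP//B3LYP-D3(BJ)/def2-SVP in the gas phase of the trifluoroacetyl member lies 3.7 kcal/mol below that of the formyl member.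

What do the two transition states look like? The group that was changed stands on C7. The bond to ask about next is C8-C7. By bond order is meant the Wiberg bond order in the IAO basis, by charge the IAO charge, at B3LYP-D3(BJ)/def2-SVP. C8-C7 at the transition state of the formyl member, 2.75 Å, is shorter than that bond at the transition state of the trifluoroacetyl member, 2.92 Å. The other new bond is C5-C6. The two members are about the same in the C5-C6 distance, the charge on C5, the charge on C8 and the charge on C6, all at the transition state.

How do the two new bonds compare inside each member? C5-C6 is further along than C8-C7 at the transition state of the formyl member, and at the transition state of the trifluoroacetyl member, C5-C6 is further along than C8-C7. And where on the path do the two saddle points stand? The transition state is early in both members.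

What sits on C7 itself? The calculation places -0.23 e on C7 at the transition state of the formyl member and -0.25 e on C7 at the transition state of the trifluoroacetyl member.

Where does the step end? The reaction energy in electronic energy between the separate, relaxed molecules of the two sides at ωB97M-V/def2-TZVP//B3LYP-D3(BJ)/def2-SVP in the gas phase for the formyl member, -43.2 kcal/mol, is higher than that for the trifluoroacetyl member, -45.5 kcal/mol.

Does the C8-C7 distance at the transition state go along with the barrier here?

In this pair the lower barrier in electronic energy above the separated molecules at ωB97M-V/def2-TZVP//B3LYP-D3(BJ)/def2-SVP in the gas phase goes with the longer C8-C7 distance at the transition state.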